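Take the structures as drawn, and ask what sits on and next to the reacting atoms: `COC(=O)[c:3]1[n:6][n:5][n:4](-c2ccc(OC)cc2)[n:9]1>>COC(=O)[C:3]#[N+:9][N-:4]c1ccc(OC)cc1.[N:6]#[N:5]`. The step drawn here, read from left to right, is a loss of dinitrogen from a 2,5-disubstituted tetrazole to a nitrile imine.

What are you looking at on the left? One molecule, whose core is a ring of five atoms: one carbon and four nitrogens. Walk round that ring and you meet C3, N6, N5, N4 and N9, and N9 closes back onto C3. What does C3 carry? A methyl ester group, joined through its carbonyl carbon, so the carbonyl stands directly on the ring. What does N4 carry? A phenyl ring with a methoxy group in the para position, bonded to N4 through a ring carbon. As drawn, N4 therefore has three neighbours: N5, N9 and that aryl carbon. C3 has three as well: N6, N9 and the ester carbon. And N5, N6 and N9? They bear no substituent at all.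

Now, which bonds have to change? Two ring bonds break, C3-N6 and N4-N5. Look at where they stand: they are the two bonds that tie the N5 and N6 pair to the remainder of the ring. Break both and that pair is a separate molecule, so one molecule on the left gives two on the right.

What is new on the right? N5-N6 is the triple bond of dinitrogen. In the other product, the tetrazole ring is gone and an open chain stands in its place. C3-N9 is drawn as a triple bond, with C3 bearing the ester group. N9 carries a formal positive charge and stays bonded to N4, and N4 carries a formal negative charge along with its aryl group.

Both barriers count from the reactant at its lowest located minimum, at B3LYP-D3(BJ)/def2-SVP, with geometries and harmonic frequencies of that level, as an ideal gas at 298.15 K and 1 atm; in this class one molecule passes through the saddle point. From electronic to Gibbs free energy a barrier adds three changes: zero-point energy, thermal enthalpy, and entropy times minus the temperature. This reaction's barrier: 36.4 kcal/mol in electronic energy, 31.0 kcal/mol in free energy; the correction is -5.4 kcal/mol. By itself the entropy term is -2.5 kcal/mol: on one molecule's way to the saddle point, translation and nearly all rotation stay as they were. Four in five of 197 counted reactions of the class show a correction from -5.0 kcal/mol to -4.1 kcal/mol, median -4.7 kcal/mol; here it lies under that range. A margin of 0.6 kcal/mol around the electronic barrier less 4.7 kcal/mol took in at least four in five of these reactions: keep it for a further reaction. Here: 36.4 kcal/mol less 4.7 kcal/mol leaves 31.7 kcal/mol, against 31.0 kcal/mol computed: 0.7 kcal/mol apart, outside the margin.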